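`[CH2:5]=[NH+:2][CH2-:3].COC[N:8]=[CH2:7]`

Study notes on this step, for my own later use. Start with what sits where in the drawing. The dipole has three heavy atoms in a row: C5, N2, C3. C5 is a methylene end, double-bonded to N2. C3 is the other methylene end, single-bonded to N2, and it bears the formal negative charge. N2 sits in the middle, carries one hydrogen and bears the formal positive charge, so the dipole as a whole is neutral. Neither carbon end has any substituent beyond its two hydrogens. The partner is an imine: C7 is a bare methylene end, double-bonded to N8, and N8 carries the methoxymethyl group. Hydrogens aside, that group is the only substituent on C5, C3, C7 and N8.

Written out, the reaction is `[CH2:5]=[NH+:2][CH2-:3].COC[N:8]=[CH2:7]>>COC[N:8]1[CH2:3][NH:2][CH2:5][CH2:7]1`.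

The step drawn here, read from left to right, is a 1,3-dipolar cycloaddition of an azomethine ylide to an imine.

Reading the two sides against each other, C5 ends up bonded to C7, and C3 ends up bonded to N8. Two bonds form, C5-C7 and C3-N8. Each joins an end of the dipole to an end of the imine double bond. In the drawn product they close a ring of five atoms. Going round it from N8: C3, then N2, then C5, then C7, and back to N8. C5-N2 drops to a single bond. C7-N8 drops to a single bond. The formal charges of the dipole are gone in the product, and N8 still holds the methoxymethyl group. The product contains every atom of the two partners.

The drawing gives the connectivity; the energies and the path have to come from the calculation. For the energies from here on, unless something else is named, an energy here is an electronic energy at B3LYP-D3(BJ)/def2-SVP in the gas phase and a barrier is counted from the complex of the two partners. The path computed for this step runs through the exo saddle point, though the endo one is lower in energy. For the bonds, the charges are IAO charges and the bond orders are of Wiberg's kind, in the IAO basis. The path runs in one stage.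

Where on the path does the transition state lie? The transition state is reached at 25% of the stretch of the path in which the bonds change.

How high is it? The calculation gives a barrier of 1.5 kcal/mol in electronic energy above the complex of the two partners at B3LYP-D3(BJ)/def2-SVP in the gas phase. Beside that stands a barrier of 2.2 kcal/mol in electronic energy above the complex of the two partners at ωB97M-V/def2-TZVP//B3LYP-D3(BJ)/def2-SVP in the gas phase.

How far have the bond changes come at that point? Judged by how far the bond changes have come at the transition state, 21% on average (under 40% early, over 60% late), the transition state is early; the per cent of the stretch says where it lies on the way, which is another measure.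

Now look at C5-C7 and at C3-N8. 48% of the way along the stretch of the path in which the bonds change, the electronic energy at B3LYP-D3(BJ)/def2-SVP in the gas phase lies 3.4 kcal/mol below the complex of the two partners; C5-C7 measures 1.92 Å (bond order 0.67), C3-N8 measures 2.36 Å (0.42).

C5-C7 and C3-N8 once again, then. 99% of the way along that stretch, the energy lies at -43.7 kcal/mol; C5-C7 measures 1.55 Å (bond order 0.98), C3-N8 measures 1.68 Å (0.87).

Note that the point at 99% of that stretch is not the path's end: its energy stands 10.6 kcal/mol above the minimum at the product end of the path. For the step as drawn there is a reaction energy that comes to -54.3 kcal/mol in electronic energy between the minima at the two ends of the path at B3LYP-D3(BJ)/def2-SVP in the gas phase.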